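Let us put the step on the board: `c1ccc([N-:9][N+:7]#[CH:4])cc1.S=[C:1]=[N:8]c1ccccc1>>S=[c:1]1[n:9](-c2ccccc2)[n:7][cH:4][n:8]1-c1ccccc1`. In the left-hand molecule a phenyl group sits on N9, which carries the formal negative charge, and N7 next to it carries the formal positive charge; C4, at the end of the chain, bears a single hydrogen. In the right-hand molecule a phenyl group sits on N8, and C1 stands between N8 and the sulfur.

Now we look across the arrow. There C4 is joined to N8 and N9 is joined to C1, so two bonds form, C4-N8 and N9-C1, and a ring of five atoms closes with both phenyl groups on it and the sulfur still on C1. The step drawn here, read from left to right, is a 1,3-dipolar cycloaddition of a nitrile imine to an isothiocyanate. This way round at the carbon-nitrogen double bond is one of several ways in which these two partners could add: at either double bond of the isothiocyanate group, and either way round at each; calculation alone does not settle which way such partners take in an experiment.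

So we write our questions on the board. How high is the saddle point between these two ends? From which point do we count it? How far does the number move when we change the method or the surrounding medium?

We need a convention before any number. Energies are given in electronic energy at ωB97M-V/def2-TZVP//B3LYP-D3(BJ)/def2-SVP in the gas phase, unless something else is named, and a barrier is counted from the separated molecules. The calculation gives this saddle point a barrier of 15.5 kcal/mol above the separated molecules, in electronic energy at ωB97M-V/def2-TZVP//B3LYP-D3(BJ)/def2-SVP in the gas phase.

Now we take up the second question on the board. In the calculation, the same saddle point also carries a barrier of 23.2 kcal/mol above the complex of the two partners, in electronic energy at ωB97M-V/def2-TZVP//B3LYP-D3(BJ)/def2-SVP in the gas phase. Counted from the complex of the two partners the barrier in electronic energy at B3LYP-D3(BJ)/def2-SVP in the gas phase is 9.9 kcal/mol higher than counted from the separated molecules. One caution: in a basis of this size each partner borrows the other's basis functions once the two are close, which lowers the complex and the transition state by a few kcal/mol against the separated molecules (basis-set superposition).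

Now we hold the structures still and change the method. Level after level on the same structures (the saddle point and the minima on both sides, from B3LYP-D3(BJ)/def2-SVP), the barrier in electronic energy above the separated molecules in the gas phase reads 11.6 kcal/mol at B3LYP-D3(BJ)/def2-SVP, 14.6 kcal/mol at B3LYP-D3(BJ)/def2-TZVP, 18.6 kcal/mol at M06-2X/def2-TZVP, 11.8 kcal/mol at PBE0-D3(BJ)/def2-SVP and 15.5 kcal/mol at ωB97M-V/def2-TZVP. We take the shifts one at a time. From B3LYP-D3(BJ)/def2-SVP to B3LYP-D3(BJ)/def2-TZVP//B3LYP-D3(BJ)/def2-SVP the barrier, counted from the separated molecules, rises by 3.0 kcal/mol; both barriers are in electronic energy in the gas phase. In the same way, from B3LYP-D3(BJ)/def2-SVP to M06-2X/def2-TZVP//B3LYP-D3(BJ)/def2-SVP the barrier, counted from the separated molecules, rises by 7.0 kcal/mol; both barriers are in electronic energy in the gas phase. For the third comparison, from B3LYP-D3(BJ)/def2-SVP to PBE0-D3(BJ)/def2-SVP//B3LYP-D3(BJ)/def2-SVP the barrier, counted from the separated molecules, moves by 0.2 kcal/mol, which counts as about the same; both barriers are in electronic energy in the gas phase.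

Last on the board come the solvent models. For acetonitrile, going from the gas phase to a conductor-like polarizable continuum model of acetonitrile at B3LYP-D3(BJ)/def2-SVP, in electronic energy, moves the barrier, counted from the separated molecules, by 0.8 kcal/mol, which counts as about the same, and going from the gas phase to the SMD (solvation model based on density) continuum model of acetonitrile at B3LYP-D3(BJ)/def2-SVP, in electronic energy, moves the barrier, counted from the separated molecules, by 0.0 kcal/mol, which counts as about the same. For toluene, going from the gas phase to a conductor-like polarizable continuum model of toluene at B3LYP-D3(BJ)/def2-SVP, in electronic energy, moves the barrier, counted from the separated molecules, by 0.5 kcal/mol, which counts as about the same, and going from the gas phase to the SMD (solvation model based on density) continuum model of toluene at B3LYP-D3(BJ)/def2-SVP, in electronic energy, moves the barrier, counted from the separated molecules, by 0.1 kcal/mol, which counts as about the same.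

Where does the step lead? It leads to the closed ring `S=c1n(-c2ccccc2)cnn1-c1ccccc1`. The step has a reaction energy of -60.1 kcal/mol between the minima at the two ends of the path, in electronic energy at B3LYP-D3(BJ)/def2-SVP in the gas phase. It has a reaction energy of -68.8 kcal/mol between the minima at the two ends of the path, in electronic energy at ωB97M-V/def2-TZVP//B3LYP-D3(BJ)/def2-SVP in the gas phase.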